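What does it take to get from reactant to products in `C[O:6][CH:1](C)[NH:8][CH3:5]>>[H]/[N:8]=[CH:1]\C.C[O:6][CH3:5]`, and what barrier does the calculation give for this step?

One bond has to be made, C5-O6, and two have to be broken, C5-N8 and C1-O6, while C1-N8 rises to a double bond. The steps of its class are taken from two public data sets and computed anew: those in which the same pattern of bonds between the same elements forms, breaks and changes in order.

Start with the reactant, `[CH3:5][NH:8][CH:1](C)[O:6]C`, drawn as an open chain built around one carbon. That carbon, C1, bears four things: a hydrogen, a methyl group, the oxygen O6 and the nitrogen N8. O6 is an ether oxygen. Besides C1 it holds a methyl group of its own, and that group stays on O6 in this step. N8 is an amine nitrogen. Besides C1 it holds one hydrogen and the methyl carbon C5. All three species are neutral as drawn, and one molecule gives two.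

C5 is the atom that changes partner: its bond to N8 breaks, and it ends up bonded to O6. O6 in turn parts from C1, so the oxygen leaves the carbon skeleton of the reactant and takes the methyl carbon with it. The hydrogen on C1, the methyl group on C1 and the hydrogen on N8 stay where they are.

One product is ethanimine, `[H]/[N:8]=[CH:1]\C`. New in it is the C1-N8 double bond: C1 now bears a hydrogen and a methyl group besides N8, and N8 bears only its hydrogen besides C1. The other is dimethyl ether, `C[O:6][CH3:5]`. New in it is the C5-O6 bond, and O6 now bears two methyl groups.

At the saddle point the reacting atoms C1, N8, C5 and O6 form a ring of four atoms.

Electronic energies in the gas phase, barriers from the minimum at the reactant end of the path; both levels on geometries from B3LYP-D3(BJ)/def2-SVP. 98.4 kcal/mol at M06-2X/def2-TZVP, 95.0 kcal/mol at ωB97M-V/def2-TZVP: this step's barrier moves by -3.4 kcal/mol between the two. Of its class 143 steps are computed alike: for them that move has a median of -3.2 kcal/mol, and eight of ten lie between -3.8 kcal/mol and -2.0 kcal/mol: this step lies inside that span. Add the class's median to a barrier at M06-2X/def2-TZVP: in eight of ten or more of these steps the sum lay within 1.2 kcal/mol of the barrier at ωB97M-V/def2-TZVP; on a next step of the class allow for as much. For this step too the sum came within the allowance: 95.2 kcal/mol, 0.2 kcal/mol from its barrier at ωB97M-V/def2-TZVP; taken as it is, the barrier at M06-2X/def2-TZVP misses that at ωB97M-V/def2-TZVP by 3.4 kcal/mol; this step is one of the 143 steps counted.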